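`CN(C)[C:1]([O:3][CH2:7][C:2](c1ncco1)=[CH2:9])=[S:5]`

Begin with the ring of atoms in which the bonds change: at the transition state the reacting atoms form a ring of six atoms, S5, C1, O3, C7, C2 and C9, and you can trace them in the reaction as drawn, `CN(C)[C:1]([O:3][CH2:7][C:2](c1ncco1)=[CH2:9])=[S:5]>>CN(C)[C:1](=[O:3])[S:5][CH2:9][C:2](c1ncco1)=[CH2:7]`. The step drawn here, read from left to right, is a [3,3] rearrangement of an O-allylic thiono compound to the S-allylic thiolo compound, drawn as one step. What do you have on the left? The reactant, `[CH2:9]=[C:2]([CH2:7][O:3][C:1](=[S:5])N(C)C)c1ncco1`, has the sulfur S5 double-bonded to C1, and O3 links C1 by a single bond to the methylene carbon C7. C7 is joined to C2, and C2 holds the terminal methylene C9 by a double bond. And on the right? In the product, `[CH2:7]=[C:2]([CH2:9][S:5][C:1](=[O:3])N(C)C)c1ncco1`, O3 is the carbonyl oxygen on C1, S5 is the link between C1 and the methylene carbon C9, and C7 is the terminal methylene on C2. Which bonds are new, and which are gone? S5-C9 forms and O3-C7 breaks. What of the bonds that stay between the same atoms? C1-O3 rises to a double bond and S5-C1 drops to a single bond. C7-C2 rises to a double bond and C2-C9 drops to a single bond. What else sits at the reacting atoms? C1 carries a dimethylamino group, and C2 carries an oxazole ring, joined through the carbon that lies between the ring's nitrogen and its oxygen. Everything here is at B3LYP-D3(BJ)/def2-SVP in the gas phase, the geometries and harmonic frequencies too; the class is one in which one molecule becomes another; the two reaction energies told here are taken between the reactant and the product, each at its lowest located minimum, as the product side's energy less the reactant side's; free energies are for ideal gases at 298.15 K, each species at 1 atm. The electronic reaction energy of this step, -12.0 kcal/mol, becomes -12.8 kcal/mol in free energy: the correction amounts to -0.8 kcal/mol. -0.2 kcal/mol is the entropy term by itself: with the count of molecules unchanged, translation carries over and rotation nearly so; the rest of the correction, -0.6 kcal/mol, is zero-point energy and thermal enthalpy. Across all classes, over 14,077 computed steps in which one molecule becomes another (none larger than 26 non-hydrogen atoms), the middle one of the corrections is 0.0 kcal/mol; four in five stay between -1.7 kcal/mol and +2.8 kcal/mol; a step of an unknown class can go by its electronic reaction energy alone, give or take 2.8 kcal/mol. Narrowed to this class (344 counted steps) the median correction is -1.0 kcal/mol and four in five fall between -1.8 kcal/mol and -0.2 kcal/mol; this step lies inside that range. With the class known, take 1.0 kcal/mol off a further step's electronic reaction energy to get the one in free energy, with a margin of 0.8 kcal/mol (how far that range reaches from its median); a margin here is on the correction alone, not on the reaction energy's own accuracy. Here the rule by the count of molecules leaves -12.0 kcal/mol as it stands, and the calculation gives -12.8 kcal/mol: a gap of 0.8 kcal/mol, inside that rule's margin of 2.8 kcal/mol. Worked with the class's median, -12.0 kcal/mol less 1.0 kcal/mol comes to -13.0 kcal/mol, 0.2 kcal/mol from the computed -12.8 kcal/mol, inside the class's margin of 0.8 kcal/mol; the nearer estimate is the class's.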